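Start with the drawing, as you would before setting up a reaction. The dipole `C/[N+:1]([CH2-:7])=[CH:5]/[C:2](C)=O` has a methyl on N1, an acetyl group on C5 and a bare methylene end at C7. Its partner in the nitro member is `O=[N+]([O-])[CH:3]=[CH2:8]`, with the nitro group bonded straight to C3 and a bare methylene end at C8. In the cyanomethyl member the partner is `N#CC[CH:3]=[CH2:8]`, where one methylene stands between C3 and the cyano group. The reaction as drawn for the nitro member is `C/[N+:1]([CH2-:7])=[CH:5]/[C:2](C)=O.O=[N+]([O-])[CH:3]=[CH2:8]>>C[N:1]1[CH2:7][CH2:8][C@@H:3]([N+](=O)[O-])[C@H:5]1[C:2](C)=O`. C5-C3 forms and C7-C8 forms, so a ring closes through N1. The one change between the two members is the group on C3, an atom that gains a bond, and the dipole is the same in both.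

The forecaster reasoned that this dipole would react fastest with an electron-poor alkene. It reasoned that a nitro group right on the double bond would strongly lower the alkene's empty orbital and leave C8 an excellent target for C7. The cyanomethyl alkene should get no such help, with its cyano group cut off from the double bond by a saturated carbon. Its barrier should look like that of an unactivated olefin. The forecaster expected the nitro member to have the lower barrier, and it guessed the size of the gap as well.

Unless something else is named, barriers are counted from the separated molecules and given in electronic energy, in the gas phase, at ωB97M-V/def2-TZVP//B3LYP-D3(BJ)/def2-SVP. The members are compared by their exo transition states, and the endo ones are left out. The blind forecast that the nitro member would have the lower barrier holds: the barrier in electronic energy above the separated molecules at ωB97M-V/def2-TZVP//B3LYP-D3(BJ)/def2-SVP in the gas phase for the cyanomethyl member, 4.6 kcal/mol, is higher than that for the nitro member, -0.9 kcal/mol. As to the size of the gap, the blind forecast of 6.0 kcal/mol for the gap by which the nitro member would lie below the other, both barriers taken in electronic energy above the separated molecules at ωB97M-V/def2-TZVP//B3LYP-D3(BJ)/def2-SVP in the gas phase, came out 0.5 kcal/mol too large, which counts as a hit. In the calculation itself, the barrier in electronic energy above the separated molecules at ωB97M-V/def2-TZVP//B3LYP-D3(BJ)/def2-SVP in the gas phase of the cyanomethyl member lies 5.5 kcal/mol above that of the nitro member.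

Now to the two transition states, one bond at a time. Charges are IAO charges and bond orders are Wiberg bond orders in the IAO basis, at B3LYP-D3(BJ)/def2-SVP. The changed group sits on C3, and the bond to ask about is C5-C3, with C7-C8 beside it at the other carbon of the alkene. C7-C8 is further along than C5-C3 at the transition state of the nitro member, and at the transition state of the cyanomethyl member, C5-C3 is less advanced than C7-C8. How far have the two bonds come between them? The mean share of their change in bond order that the two forming bonds have made at the transition state of the cyanomethyl member, 29%, is larger than that at the transition state of the nitro member, 23%, and the transition state is early in both members.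

What about the methylene carbon of the dipole? The charge on C7 at the transition state of the cyanomethyl member, -0.18 e, is more positive than that at the transition state of the nitro member, -0.21 e. On the remaining points, the two members are about the same in the charge on C5, the charge on C3, the charge on C8 and the synchronicity, all at the transition state.

Where does the step end? The reaction energy in electronic energy between the separate, relaxed molecules of the two sides at ωB97M-V/def2-TZVP//B3LYP-D3(BJ)/def2-SVP in the gas phase for the nitro member, -58.1 kcal/mol, and that for the cyanomethyl member, -57.2 kcal/mol, are about the same. Finally, the barrier in electronic energy above the separated molecules at B3LYP-D3(BJ)/def2-SVP in the gas phase for the cyanomethyl member, -0.8 kcal/mol, is higher than that for the nitro member, -7.4 kcal/mol.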